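`Br[c:8]1[cH:7][cH:9]o[cH:4]1.COC(=O)[CH:6]=[CH2:5]`

Student: If a paper quotes one barrier for this cycloaddition, how far does that number differ from one level of theory to another?

Tutor: Begin with the bonds. Two new bonds are needed: C9-C5 forms and C4-C6 forms. They join the bromofuran `Br[c:8]1[cH:7][cH:9]o[cH:4]1` to methyl acrylate `COC(=O)[CH:6]=[CH2:5]`. C9 and C4 are the two ring carbons next to the furan oxygen, C5 is the methylene end of the alkene, and C6 is the carbon that bears the ester group. Inside the furan, C9-C7 drops to a single bond and C8-C4 drops to a single bond, while C7-C8 rises to a double bond. In the acrylate, C5-C6 drops to a single bond. What comes out is the oxygen-bridged bicycle `COC(=O)[C@H:6]1[C@@H:4]2O[C@@H:9]([CH:7]=[C:8]2Br)[CH2:5]1`, with the bromine still on C8 and the ester group still on C6.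

At the saddle point the reacting atoms C4, C8, C7, C9, C5 and C6 form a ring of six atoms, and the saddle's shape is endo, with the ester carbonyl group s-cis to the reacting C5-C6 double bond. This saddle point and the minima on both sides were optimised at B3LYP-D3(BJ)/def2-SVP in the gas phase. All other levels are single points on those geometries.

How high is the barrier, and what does each of the other levels give for it? One convention is needed beforehand: unless something else is named, an energy here is an electronic energy at B3LYP-D3(BJ)/def2-SVP in the gas phase, and a barrier is counted from the separated molecules.

At the geometry's own level the calculation gives a 12.6 kcal/mol barrier in electronic energy above the separated molecules at B3LYP-D3(BJ)/def2-SVP in the gas phase. Beside it stands a -14.0 kcal/mol reaction energy in electronic energy between the separate, relaxed molecules of the two sides at B3LYP-D3(BJ)/def2-SVP in the gas phase.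

Now keep the name of the functional and exchange the basis set. The single points yield a 16.4 kcal/mol barrier in electronic energy above the separated molecules at B3LYP-D3(BJ)/def2-TZVP//B3LYP-D3(BJ)/def2-SVP in the gas phase. As for the shift, set against B3LYP-D3(BJ)/def2-SVP, B3LYP-D3(BJ)/def2-TZVP//B3LYP-D3(BJ)/def2-SVP raises the barrier, counted from the separated molecules, by 3.8 kcal/mol, both in electronic energy in the gas phase. The product side comes out with a -9.0 kcal/mol reaction energy in electronic energy between the separate, relaxed molecules of the two sides at B3LYP-D3(BJ)/def2-TZVP//B3LYP-D3(BJ)/def2-SVP in the gas phase.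

Next come the two levels with the other hybrid in their names. With the basis set of the geometry, one finds a 9.2 kcal/mol barrier in electronic energy above the separated molecules at PBE0-D3(BJ)/def2-SVP//B3LYP-D3(BJ)/def2-SVP in the gas phase. Here set against B3LYP-D3(BJ)/def2-SVP, PBE0-D3(BJ)/def2-SVP//B3LYP-D3(BJ)/def2-SVP lowers the barrier, counted from the separated molecules, by 3.4 kcal/mol, both in electronic energy in the gas phase. The accompanying value is a -22.8 kcal/mol reaction energy in electronic energy between the separate, relaxed molecules of the two sides at PBE0-D3(BJ)/def2-SVP//B3LYP-D3(BJ)/def2-SVP in the gas phase.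

With the other basis set, the same geometries show a 12.0 kcal/mol barrier in electronic energy above the separated molecules at PBE0-D3(BJ)/def2-TZVP//B3LYP-D3(BJ)/def2-SVP in the gas phase. In this case set against B3LYP-D3(BJ)/def2-SVP, PBE0-D3(BJ)/def2-TZVP//B3LYP-D3(BJ)/def2-SVP moves the barrier, counted from the separated molecules, by 0.5 kcal/mol, which counts as about the same, both in electronic energy in the gas phase. The two sides are separated by a -19.3 kcal/mol reaction energy in electronic energy between the separate, relaxed molecules of the two sides at PBE0-D3(BJ)/def2-TZVP//B3LYP-D3(BJ)/def2-SVP in the gas phase.

One level remains. It returns a 16.7 kcal/mol barrier in electronic energy above the separated molecules at ωB97M-V/def2-TZVP//B3LYP-D3(BJ)/def2-SVP in the gas phase, along with a -17.5 kcal/mol reaction energy in electronic energy between the separate, relaxed molecules of the two sides at ωB97M-V/def2-TZVP//B3LYP-D3(BJ)/def2-SVP in the gas phase. For the last shift, set against B3LYP-D3(BJ)/def2-SVP, ωB97M-V/def2-TZVP//B3LYP-D3(BJ)/def2-SVP raises the barrier, counted from the separated molecules, by 4.1 kcal/mol, both in electronic energy in the gas phase.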